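`CCC(=O)[C:1](=[CH2:6])/[CH:9]=[CH:7]\[CH3:4]`

The forecaster pictured one atom above all, the hydrogen H4. The step as drawn is `CCC(=O)[C:1](=[CH2:6])/[CH:9]=[CH:7]\[CH3:4]>>CCC(=O)/[C:1]([CH3:6])=[CH:9]/[CH:7]=[CH2:4]`. As drawn, from left to right, this step is a [1,5]-sigmatropic hydrogen shift.

What can be read off the drawn structures? The reactant has the double bonds C1-C6 and C7-C9, joined through the single bond C9-C1. C4 is a methyl carbon on C7, C6 is the methylene end on C1, and C1 also bears the ketone with its ethyl group. H4 leaves C4 and ends on C6. In the product C6 is the methyl carbon and C4 the methylene end. C4-C7 rises to a double bond. C9-C1 rises to a double bond. C7-C9 drops to a single bond, and C1-C6 drops to a single bond.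

What should the step cost, and what should its saddle point look like? The forecaster pictured H4 shared between C4 and C6 at the saddle point. It reasoned that the shift would be costly because H4 would have to bridge two carbons at once. It thought that the two double bonds would be partly broken there. The forecaster argued that the ketone on C1 would stay conjugated with the diene at both ends of the step. It concluded that the ketone should neither help nor hinder the saddle point much. It judged that reactant and product would lie close in energy. The forecaster inferred that the transition state should be central. Both partial bonds to H4 should be of like length, with H4-C4 a little shorter than H4-C6. The forecaster concluded with a figure for the barrier and a figure for each of those two bonds.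

How long are the two partial bonds in the computed structure? The ends of the path hold H4-C4 at 1.10 Å at the reactant end of the path and H4-C6 at 1.10 Å at the product end of the path. The optimised saddle point has H4-C6 at 1.43 Å at the transition state. The forecast of 1.42 Å for H4-C6 came out 0.01 Å too short, which counts as a hit. The other bond to H4 comes out in the calculation with H4-C4 at 1.42 Å. The forecast of 1.39 Å for H4-C4 came out 0.03 Å too short, which counts as a hit.

What moves through this structure? It has a single imaginary frequency of 1600i cm-1. H4-C6 makes up 51% of the stretching of the two forming and breaking bonds in the imaginary mode, and H4-C4 makes up 49% of the stretching of the two forming and breaking bonds in the imaginary mode. The path has a single stage.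

How high is the climb to it? Unless something else is named, an energy here is an electronic energy with zero-point energy at ωB97M-V/def2-TZVP on geometries from B3LYP-D3(BJ)/def2-SVP in the gas phase, and a barrier is counted from the reactant at its lowest located minimum. For this shift the calculation arrives at a barrier in electronic energy with zero-point energy above the reactant at its lowest located minimum at ωB97M-V/def2-TZVP//B3LYP-D3(BJ)/def2-SVP in the gas phase that comes to 33.0 kcal/mol. The blind forecast of 36.0 kcal/mol for the barrier in electronic energy with zero-point energy above the reactant at its lowest located minimum at ωB97M-V/def2-TZVP//B3LYP-D3(BJ)/def2-SVP in the gas phase came out 3.0 kcal/mol too high.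

How far has each bond come at the saddle point? Bond orders are Wiberg bond orders in the IAO basis and charges are IAO charges, at B3LYP-D3(BJ)/def2-SVP. The two bonds to H4 carry an H4-C6 bond order of 0.46 at the transition state and an H4-C4 bond order of 0.47. The chain of carbons carries a C4-C7 bond order of 1.36 and a C9-C1 bond order of 1.38. It also carries a C7-C9 bond order of 1.49 and a C1-C6 bond order of 1.34. H4-C6 has covered 48% of the way to its product bond order, and H4-C4 has covered 51% of the way to its product bond order. The two forming and breaking bonds have made 50% of their change in bond order on average. The calculation also reports a synchronicity of 0.97 at the transition state.

Now the place of the saddle point on the path. The blind forecast that the transition state would be central holds: the saddle point is central.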